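In `O=C1CCC[CH:2]=[C:6]1Cl.C[C:3](=[O:7])[O:4][OH:10]>>O=C1CCC[C@H:2]2[C@:6]1(Cl)[O:10]2.C[C:3]([OH:7])=[O:4]` the bonds to be made are C2-O10, C6-O10 and H10-O7, and the bonds to be broken are O10-H10 and O10-O4. The step drawn here, read from left to right, is an epoxidation of an alkene by a peracid (the Prilezhaev reaction). The alkene partner is a cyclohexenone: a six-membered carbon ring with a ketone carbonyl, three methylene groups in a row, and the double bond C2-C6. C6 is the alkene carbon joined to the carbonyl carbon; it carries the chlorine and has no hydrogen. C2 is the other alkene carbon; it carries one hydrogen and is joined to a ring methylene. The oxidant is peracetic acid, a chain of methyl group, C3, O4, O10 and H10, with O7 doubly bonded to C3. O10 is the peroxide oxygen carrying the hydrogen, and O4 is the peroxide oxygen bonded to C3. Both alkene carbons take up the same oxygen, O10, and that oxygen gives up its two old partners, O4 and H10. H10 ends up on O7, the carbonyl oxygen of the peracid. C3-O7 drops to a single bond, O4-C3 rises to a double bond, and C2-C6 drops to a single bond. What is new in the organic product is an epoxide: a three-membered ring of C2, C6 and O10, fused to the six-membered ring along C2-C6, with the chlorine on C6 and the hydrogen on C2. The ketone carbonyl and the three methylene groups take no part in the bond changes as drawn. The peracid has become acetic acid. On geometries from B3LYP-D3(BJ)/def2-SVP throughout: electronic energies in the gas phase, with barriers from the separated molecules. At M06-2X/def2-TZVP this step's barrier is 31.8 kcal/mol, at ωB97M-V/def2-TZVP 27.9 kcal/mol: a move by -3.9 kcal/mol. Over 149 steps of the class, computed alike, that change has a median of -3.9 kcal/mol; its middle eight tenths run from -4.4 kcal/mol to -3.1 kcal/mol: this step lies inside that span. For a next step of this class computed alike: add the class's median to the barrier at M06-2X/def2-TZVP and allow for 0.8 kcal/mol: so near the sum came to the barrier at ωB97M-V/def2-TZVP in eight of ten or more of these steps. On this step itself 31.8 kcal/mol with the median added gives 27.9 kcal/mol, 0.0 kcal/mol from the 27.9 kcal/mol at ωB97M-V/def2-TZVP: within that allowance.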